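Let us put the step on the board: `C[C@H:5]1[CH:7]=[C:4](F)[CH2:1][S:3]1(=O)=O>>C/[CH:5]=[CH:7]\[C:4](F)=[CH2:1].O=[S:3]=O`. Two bonds have to break, C5-S3 and C1-S3. Three others change their order: C5-C7 rises to a double bond, C4-C1 rises to a double bond, and C7-C4 drops to a single bond.

Now we take the left side slowly. The reactant, `C[C@H:5]1[CH:7]=[C:4](F)[CH2:1][S:3]1(=O)=O`, is a five-membered ring with one sulfur atom in it, and that sulfur carries two oxygens. S3 is bonded to both C5 and C1. C5 carries a methyl group and is a stereocentre, C4 carries the fluorine, and C1 is a methylene group between C4 and S3. The ring's one carbon-carbon double bond joins C7 and C4.

On the right we write `[CH2:1]=[C:4](F)/[CH:7]=[CH:5]\C` and `O=S=O`, so one molecule on the left gives two on the right. The sulfur leaves with both its oxygens. The four carbons stay behind as an open chain, in the order C1, C4, C7, C5, with the fluorine still on C4 and the methyl group still on C5.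

The step drawn here, read from left to right, is a cheletropic loss of sulfur dioxide from a 3-sulfolene to a diene.

So what is open? Where along the path does the transition state lie? How high is it? Do C5-S3 and C1-S3 let go together, or one after the other? And does anything interrupt the path between its two ends?

We agree on our terms before any height goes on the board. For the heights, barriers are counted from the minimum at the reactant end of the path; unless something else is named they are given in electronic energy, in the gas phase, at B3LYP-D3(BJ)/def2-SVP. For the bonds, the bond orders are of Wiberg's kind, in the IAO basis.

Our eyes stay on S3 and its two carbon neighbours. We go to the top of the climb and look at the two bonds to sulfur there, where at 49% of the stretch of the path in which the bonds change the electronic energy at B3LYP-D3(BJ)/def2-SVP in the gas phase is 21.5 kcal/mol above the minimum at the reactant end of the path, with C5-S3 at 2.43 Å (bond order 0.28), C1-S3 at 2.24 Å (0.39).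

How high is that top, counted the way we agreed? The step has a barrier in electronic energy above the minimum at the reactant end of the path at B3LYP-D3(BJ)/def2-SVP in the gas phase that comes to 21.5 kcal/mol. Beside it we write a barrier in electronic energy above the minimum at the reactant end of the path at ωB97M-V/def2-TZVP//B3LYP-D3(BJ)/def2-SVP in the gas phase that comes to 36.1 kcal/mol.

Where does that place the transition state? The transition state comes at 49% of the stretch of the path in which the bonds change, and judged by how far the bond changes have come, the transition state is central.

Next we take each carbon-sulfur bond by itself and ask where along the stretch it reaches the midpoint of its change. C5-S3 is half changed at 42% of the stretch of the path in which the bonds change, and C1-S3 is half changed at 50% of that stretch.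

And the interruption we asked about? The path runs in one stage.

From the top we go on towards the product end. What we watch now is the same pair of distances, along with what the bond orders of S3 to C5 and to C1 have become. Next on the path, at 73% of the stretch of the path in which the bonds change the electronic energy at B3LYP-D3(BJ)/def2-SVP in the gas phase is 15.9 kcal/mol above the minimum at the reactant end of the path, with C5-S3 at 2.67 Å (bond order 0.10), C1-S3 at 2.52 Å (0.17). At 73% of that stretch the path is not yet at its end: the energy there lies 15.7 kcal/mol above the minimum at the product end of the path. The calculation gives a reaction energy of 0.2 kcal/mol in electronic energy between the minima at the two ends of the path at B3LYP-D3(BJ)/def2-SVP in the gas phase. For steps of this kind the more reliable ωB97M-V/def2-TZVP puts the reaction energy about 13 kcal/mol higher than B3LYP-D3(BJ)/def2-SVP does, which would make it about +13 kcal/mol for this step.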